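Which groups sit on the reacting atoms can be read off the drawing: `CC(=O)[N-:8]/[N+:7](C)=[N:1]/C(F)F.N#CC[C:2]#[CH:4]>>CC(=O)[N:8]1[N:7](C)[N:1](C(F)F)[C:2](CC#N)=[CH:4]1`.

The step drawn here, read from left to right, is a 1,3-dipolar cycloaddition of an azimine to an alkyne.

What stands on the three nitrogens of the azimine? They form a chain with N7 in the middle. N8, at one end, carries an acetyl group and the formal negative charge. N7 carries a methyl group and the formal positive charge, and a double bond joins it to N1. N1, at the other end, carries a difluoromethyl group.

What stands on the two carbons of the alkyne? A triple bond joins C2 and C4. C2 is the internal alkyne carbon and carries a methylene group, which in turn bears the cyano group. C4 is the terminal alkyne carbon and carries a hydrogen.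

Which atoms become joined? Two bonds form. N1-C2 links the nitrogen with the difluoromethyl group to the alkyne carbon with the cyanomethyl chain. N8-C4 links the nitrogen with the acetyl group to the carbon with the hydrogen.

What becomes of the multiple bonds and the charges? N1-N7 drops to a single bond. C2-C4, triple in the alkyne, is a double bond in the product. The product is a neutral molecule with a ring of five atoms, in which N7 lies between N8 and N1, and it carries neither of the two formal charges of the azimine.

The structures are the gas-phase ones throughout, and a solvent model is laid on them in single-point calculations; the zero of every barrier is the separated molecules; the level is B3LYP-D3(BJ)/def2-SVP throughout, and the kind of energy is electronic.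

For this step a barrier of 8.2 kcal/mol in the gas phase stands beside one of 9.2 kcal/mol in a conductor-like polarizable continuum model of toluene, a shift of +1.0 kcal/mol with the change of medium.

Taking the 406 counted steps of the class together, the median shift of the barrier is +2.0 kcal/mol; eight of ten lie between +0.8 kcal/mol and +3.3 kcal/mol; this step belongs to those counted and lies within that span.

Should a further step of the class come up, add 2.0 kcal/mol to the value in the gas phase, and the result estimates that step's barrier in the conductor-like model of toluene; the margin on that is 1.3 kcal/mol, the span's greatest distance from the median; what the margin covers is the shift's spread among the counted steps, not a model's error; the margin of this class is larger than half of its median shift (1.3 kcal/mol against 2.0 kcal/mol): in eight of ten counted steps the barrier shifts the same way, by +0.8 kcal/mol at one end and +3.3 kcal/mol at the other.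

This step's barrier by the rule is 8.2 kcal/mol plus 2.0 kcal/mol, which is 10.2 kcal/mol; in the conductor-like model of toluene the calculation finds 9.2 kcal/mol; the gap, 1.0 kcal/mol, lies inside the margin; with nothing added the gap would be the same, 1.0 kcal/mol.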